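Two small molecules stand at the start of this fork: the diene `C=CC=C` and the imine `C/N=C/c1cccc(F)c1`. The reaction as drawn is `[CH2:2]=[CH:7][CH:4]=[CH2:5].C/[N:3]=[CH:8]/c1cccc(F)c1>>C[N:3]1[CH2:5][CH:4]=[CH:7][CH2:2][C@@H:8]1c1cccc(F)c1`. The diene is a chain of four carbons, C2, C7, C4 and C5, with double bonds at C2-C7 and C4-C5 and a single bond between C7 and C4. The imine has a double bond between C8 and N3. N3 bears a methyl group, and C8 bears a fluorophenyl ring with its fluorine in the meta position.

Two bonds form, C2-C8 and C5-N3, and they join the two ends of the diene to the two atoms of the imine double bond. A six-membered ring closes, holding N3, C5, C4, C7, C2 and C8. C8-N3 drops to a single bond, C2-C7 and C4-C5 drop to single bonds, and C7-C4 rises to a double bond.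

All of this is common ground: both paths make the same two bonds between the same atoms. They go by two names, endo and exo, and they end in two drawings of the product, `C[N:3]1[CH2:5][CH:4]=[CH:7][CH2:2][C@@H:8]1c1cccc(F)c1` on the endo path and `C[N:3]1[CH2:5][CH:4]=[CH:7][CH2:2][C@H:8]1c1cccc(F)c1` on the exo path. C8 now carries a hydrogen, the fluorophenyl ring, N3 and C2, and the two drawings give this stereocentre opposite configurations. The drawings are mirror images, and the hand shown is arbitrary: each path gives both enantiomers. Three questions are open. How far has each new bond come at each transition state? How high is each barrier? And which property of the transition states goes with the barrier?

Both transition states contain a ring of six reacting atoms, and one set of measures serves for both. Throughout, bond orders are Wiberg bond orders in the IAO basis and charges are IAO charges, at B3LYP-D3(BJ)/def2-SVP. Take the endo path. Its optimised structure has lengths of 2.57 Å for C2-C8 and 1.83 Å for C5-N3 at the endo transition state. Which of the two new bonds has come further on this path? At the endo transition state, C2-C8 is less advanced than C5-N3.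

Now the exo path, from the same two molecules. Its optimised structure shows lengths of 2.70 Å for C2-C8 and 1.83 Å for C5-N3 at the exo transition state. The same question applies to its two new bonds. C5-N3 is further along than C2-C8 at the exo transition state.

What do the two transition states share? The two paths are about the same in the C5-N3 distance, the charge on C2 and the charge on C5, all at the transition state. And where do they stand along their paths? The transition state is early in both paths.

How high is each barrier? The terms come here: unless something else is named, an energy here is an electronic energy at ωB97M-V/def2-TZVP on geometries from B3LYP-D3(BJ)/def2-SVP in the gas phase and a barrier is counted from the separated molecules. In the calculation, going from the endo path to the exo path lowers the barrier in electronic energy above the separated molecules at ωB97M-V/def2-TZVP//B3LYP-D3(BJ)/def2-SVP in the gas phase by 2.5 kcal/mol, from 25.6 kcal/mol to 23.1 kcal/mol. For the fork itself, the exo path is favoured over the endo path, of the paths computed.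

Return now to the geometries. Side by side, C2-C8 at the endo transition state, 2.57 Å, is shorter than that bond at the exo transition state, 2.70 Å. Does this distance at the transition state go along with the barrier?

In this pair the lower barrier in electronic energy above the separated molecules at ωB97M-V/def2-TZVP//B3LYP-D3(BJ)/def2-SVP in the gas phase goes with the longer C2-C8 distance at the transition state.

Now the charges on the two atoms of the old imine double bond. The calculation places -0.20 e on N3 at the endo transition state and 0.00 e on C8. Beside these stand -0.18 e on N3 at the exo transition state and -0.02 e on C8.

Where do the two paths end, measured from the starting molecules? The reaction energy in electronic energy between the separate, relaxed molecules of the two sides at ωB97M-V/def2-TZVP//B3LYP-D3(BJ)/def2-SVP in the gas phase on the endo path, -32.0 kcal/mol, and that on the exo path, -32.1 kcal/mol, are about the same. The small gap between them can only come from the conformers computed.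

Last, do the two barriers keep their order when the energies come from the method of the geometries themselves? The barrier in electronic energy above the separated molecules at B3LYP-D3(BJ)/def2-SVP in the gas phase on the endo path, 18.7 kcal/mol, is higher than that on the exo path, 16.1 kcal/mol.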